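A: Read the reactant off the drawing, `[H]/[N:5]=[C:6](\O)[N:7](N)[CH:3]=O`. C6 carries a hydroxyl group and two nitrogens. N5 is doubly bonded to C6 and bears one hydrogen. N7 is singly bonded to C6 and bears an amino group and the formyl carbon C3.

B: And the product?

A: `N/[N:7]=[C:6](\O)[NH:5][CH:3]=O`. There C3 sits on N5, and the double bond at C6 points to N7, which keeps its amino group. The hydroxyl group on C6 and the oxygen on C3 are where they were.

B: Spell out the bookkeeping.

A: C3-N7 breaks. N5-C3 forms. As drawn, N5-C6 drops to a single bond and C6-N7 rises to a double bond. The reacting atoms N5, C6, N7 and C3 make a ring of four atoms at the transition state.

B: What would one say about that ring from the structures alone?

A: The forecaster reasoned that C3 would be shared between the two nitrogens and become roughly tetrahedral. It reasoned that a four-membered ring would demand long partial bonds. The forecaster judged the product somewhat more stable than the reactant, so it expected a saddle point a little on the early side. C3-N7 was expected to be only moderately stretched, and N5-C3 was expected to be the longer of the two. In bond-order terms the forecaster expected the breaking bond to have moved further than the forming one.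

B: Then the geometry. Which of the two contacts to C3 is the longer one?

A: The calculation gives a plain comparison: C3-N7 at the transition state, 1.79 Å, is longer than N5-C3, 1.69 Å.

B: Take the two lengths one by one.

A: On the breaking bond: the blind forecast of 1.85 Å for C3-N7 at the transition state was 0.06 Å too long, which counts as a hit. On the forming bond: the forecast of 1.95 Å for N5-C3 was 0.26 Å too long.

B: Lengths of different bonds say nothing direct about progress. How do you count that?

A: By bond orders, with one convention: charges are IAO charges and bond orders are Wiberg bond orders in the IAO basis, at B3LYP-D3(BJ)/def2-SVP on the data set's geometries. The calculation gives a C3-N7 bond order of 0.51 at the transition state and an N5-C3 bond order of 0.63.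

B: As shares of each bond's own change?

A: On how far each has come: C3-N7 has made 56% of its change in bond order, and N5-C3 has made 55% of its change in bond order. On the two changing bonds: the blind forecast that C3-N7 would be further along than N5-C3 at the transition state does not hold: C3-N7 and N5-C3 are about equally far along at the transition state.

B: And the two bonds at C6 that only change order?

A: The calculation finds an N5-C6 bond order of 1.32 at the transition state and a C6-N7 bond order of 1.42.

B: Where does that place the saddle point between the two sides?

A: By the calculation, the saddle point is central.

B: Does C3 look like an electrophile held between two nitrogens? What are the charges?

A: The calculation shows C3 with a charge of 0.32 e at the transition state, flanked by N5 with a charge of -0.44 e and N7 with a charge of -0.21 e.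

B: Now the cost. What did the forecaster weigh?

A: The forecaster thought the formyl carbon electrophilic and the lone pair on the imine nitrogen a fair nucleophile. It reasoned that the conjugated unit around C6 would make the bond shift there easy. The dominant cost was expected to be the geometric demand of having both nitrogens close to the formyl carbon in one ring.

B: Conventions before any energy, please.

A: For what comes now, the level is B3LYP-D3/TZVP in the gas phase and the energies are given in electronic energy, unless something else is named; a barrier is counted from the reactant as the data set optimised it on its own. The RGD1 data set gives the energies, at B3LYP-D3/TZVP; ours, on the set's geometries, are the bond orders and charges, at B3LYP-D3(BJ)/def2-SVP; the set assigned the saddle point to this reaction with a trained classifier, and it reports no path followed from it at a DFT level. The data set lists this step in the opposite direction: the side told here as the reactant is the one that it lists as the product, and the barrier told here is counted from the data set's own energies of the saddle point and of that side.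

B: How high is it?

A: The calculation gives a barrier of 44.7 kcal/mol in electronic energy at B3LYP-D3/TZVP in the gas phase (above the reactant as the data set optimised it on its own). On the barrier: the blind forecast of 32.0 kcal/mol for the barrier in electronic energy at B3LYP-D3/TZVP in the gas phase (above the reactant as the data set optimised it on its own) was 12.7 kcal/mol too low.

B: How do the two sides compare?

A: The calculation gives a -1.8 kcal/mol reaction energy in electronic energy at B3LYP-D3/TZVP in the gas phase (between the molecules of the two sides, each as the data set optimised it on its own).

B: And the way back?

A: For the back reaction the calculation gives a 46.4 kcal/mol reverse barrier in electronic energy at B3LYP-D3/TZVP in the gas phase (above the product as the data set optimised it on its own).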